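Student: Which bonds change when this diazo compound meets this alkyne, and how high is the barrier?

Tutor: Let us start from the drawing, because a good deal can be read straight off it: `C[CH:9]=[N+:6]=[N-:7].FC(F)(F)[C:4]#[C:3]C(F)(F)F>>C[C@@H:9]1[N:6]=[N:7][C:3](C(F)(F)F)=[C:4]1C(F)(F)F`. On the left, C9 carries a methyl group and a hydrogen and is double-bonded to N6, which has the formal positive charge. N7, at the end of the chain, has the formal negative charge. The chain therefore has two ends, C9 and N7. C3 and C4 are the two carbons of the triple bond, and each carries a trifluoromethyl group, so the alkyne is the same at both ends as drawn.

On the right of the arrow stands a ring of five atoms, drawn with no formal charges. Two bonds form, C9-C4 and N7-C3. C9-N6 drops to a single bond, and C4-C3 drops to a double bond. The methyl group stays on C9, and C3 and C4 each keep their trifluoromethyl group. N6 and N7 are drawn double-bonded on both sides of the arrow.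

The step drawn here, read from left to right, is a 1,3-dipolar cycloaddition of a diazo compound to an alkyne.

Along the path the bonds change in one stage.

A drawing shows only the two ends of the path, so for the way between them we turn to the calculation. Two conventions come with it. Unless something else is named, an energy here is an electronic energy at B3LYP-D3(BJ)/def2-SVP in the gas phase and a barrier is counted from the complex of the two partners. Also, by bond order is meant the Wiberg bond order in the IAO basis, by charge the IAO charge.

Now look at the two pairs of atoms that end up bonded, C9 with C4 and N7 with C3. 2% into the stretch of the path in which the bonds change, the electronic energy at B3LYP-D3(BJ)/def2-SVP in the gas phase stands at 3.3 kcal/mol above the complex of the two partners; C9-C4 is 2.73 Å long (bond order 0.07), N7-C3 is 2.67 Å long (0.06).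

Where does the transition state lie? The transition state is reached at 33% of the stretch of the path in which the bonds change.

How far have the two forming bonds come there? Early or late is judged here by the bond orders: on average the two forming bonds have come 21% of their way at the transition state (early under 40%, late over 60%), which makes it early; the place on the way, in per cent of the stretch, is a second measure.

And how high is that transition state? The calculation gives a barrier of 6.3 kcal/mol at B3LYP-D3(BJ)/def2-SVP in the gas phase, in electronic energy, above the complex of the two partners. Beside it stands a barrier of 7.2 kcal/mol at ωB97M-V/def2-TZVP//B3LYP-D3(BJ)/def2-SVP in the gas phase, in electronic energy, above the complex of the two partners.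

Next, look again at C9-C4 and N7-C3. 49% into the stretch of the path in which the bonds change, the electronic energy at B3LYP-D3(BJ)/def2-SVP in the gas phase stands at 3.1 kcal/mol above the complex of the two partners; C9-C4 is 2.08 Å long (bond order 0.49), N7-C3 is 2.21 Å long (0.38).

At 49% of that stretch the path is not yet at its end: the energy there lies 59.5 kcal/mol above the minimum at the product end of the path. The calculation assigns the step a -56.4 kcal/mol reaction energy at B3LYP-D3(BJ)/def2-SVP in the gas phase, in electronic energy, between the minima at the two ends of the path.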